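I read a step like this one by its bonds to be made and broken: `COC(=O)[C:3]1=[C:8](c2cc(F)cc(F)c2)[C@@H:6]2O[C@H:7]1[CH:2]=[CH:4]2>>COC(=O)[c:3]1[c:8](-c2cc(F)cc(F)c2)[cH:6]o[cH:7]1.[CH:4]#[CH:2]`. Two bonds have to break, C6-C4 and C7-C2. No new bond forms between atoms that start apart, and the other four changes are changes of order between atoms that stay neighbours. C6-C8 and C3-C7 gain double-bond character, C8-C3 drops to a single bond, and C2-C4 goes from a double bond to a triple bond.

The starting material is a bridged bicycle. Six carbons make a ring, C3, C8, C6, C4, C2 and C7 in that sequence, and one oxygen bridges C6 and C7. Two five-membered rings share that oxygen. C3 carries the methyl ester and C8 carries the difluorophenyl group, and these two carbons share one ring double bond. C2 and C4 share the other double bond and carry one hydrogen each. C6 and C7 are the bridgeheads, also with one hydrogen each. Counting electrons on the drawing, three pairs move round the six-carbon ring, the bookkeeping of a retro-Diels-Alder reaction.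

Cut the two bonds and the bicycle becomes two molecules. C2 and C4 leave as acetylene, `C#C`. The oxygen keeps both its carbon-oxygen bonds and ends as the ring oxygen of a furan, `COC(=O)[c:3]1[cH:7]o[cH:6][c:8]1-c1cc(F)cc(F)c1`, made up of that oxygen with C6, C8, C3 and C7. The ester stays on C3 and the difluorophenyl group stays on C8, so the two groups are neighbours on the furan, and C6 and C7 are the carbons next to the oxygen.

How high is the saddle point between the bicycle and these two products? Each number in a solvent rests on single points at the gas-phase geometries, in electronic energy at B3LYP-D3(BJ)/def2-SVP, and is set against the gas phase; the barrier is counted from the minimum at the reactant end of the path; up to 0.5 kcal/mol counts as about the same. The calculation gives a barrier of 38.7 kcal/mol in the gas phase for this cleavage. The saddle point carries the ester group on C3 and the difluorophenyl group on C8. With the conductor-like model, acetonitrile lowers the barrier by 0.1 kcal/mol; toluene lowers it by 0.1 kcal/mol: both count as about the same as in the gas phase. With SMD, acetonitrile raises the barrier by 1.0 kcal/mol; toluene raises it by 1.5 kcal/mol. For toluene SMD leaves the barrier 1.6 kcal/mol above the conductor-like model's, the larger of the two gaps between the models. The charges are IAO charges. The labelled atoms are the six ring carbons C2, C3, C4, C6, C7 and C8 as drawn, and at them C6-C4 and C7-C2 break, C6-C8 and C3-C7 gain double-bond character, C2-C4 ends as a triple bond and C8-C3 drops to a single bond. At the transition state the labelled atoms bear about as much charge, signs aside, as at the reactant end of the path. In every 100 steps computed alike whose labelled atoms bear about as much charge, signs aside, at the transition state, acetonitrile in the conductor-like model lowers the barrier in 51, raises it in 16 and leaves it about the same in 33: this step belongs to the 33 with about the same barrier; in SMD acetonitrile raises this step's barrier.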